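A student asks: what does it cost to take `C[NH:3][C@H:8](C#N)[CH3:6]>>C[NH+:3]([CH3:6])[CH-:8]C#N` over its transition state, and how close did a blind forecast come?

Let us begin with what the forecaster could see, and what it could not. It had the two structures in front of it, the list of bonds that change, the level of theory, the medium and the question of how the step would go. It had no number from the calculation: no energy, no length, no charge. So you and I should stand where it stood and read the drawing with care.

On the left, N3 is bonded to a methyl group, to one hydrogen and to C8. C8 carries a hydrogen, the cyano group and the methyl carbon C6. On the right, N3 holds two methyl groups, one hydrogen and C8, and it bears a formal positive charge. C8 still has its hydrogen and its cyano group, and it bears a formal negative charge. Two bonds are involved: N3-C6 forms and C8-C6 breaks. The methyl group moves from a carbon to the neighbouring nitrogen inside one molecule, and a neutral amine becomes a structure with opposite formal charges on adjacent atoms.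

Now the forecaster's line of thought, kept short. The forecaster reasoned that the cyano group on C8 would take up the negative charge developing there. It reasoned that the charged product should still lie above the neutral amine. It judged that the barrier must exceed the reaction energy. It thought that the cost of carrying the methyl carbon between N3 and C8 should come on top. The forecaster concluded that so endothermic a step should have a late transition state resembling the product. Such a transition state would have N3-C6 close to its final length, and C8-C6 would be clearly stretched. The forecaster guessed one figure for the barrier and one for each of the two distances.

Let us follow the calculation one question at a time. What does the path look like? The path runs in one stage, and its transition state has a single imaginary frequency of 652i cm-1.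

Where are the atoms at that point? Take C8-C6, and then N3-C6. The path opens with a C8-C6 distance of 1.53 Å at the reactant end of the path. Next comes a C8-C6 distance of 2.17 Å at the transition state. The forecast of 2.10 Å for C8-C6 came out 0.07 Å too short, which counts as a hit.

Now the new bond. The path closes with an N3-C6 distance of 1.48 Å at the product end of the path. Back at the top of the path, the optimised structure has an N3-C6 distance of 1.97 Å at the transition state. The forecast of 1.80 Å for N3-C6 came out 0.17 Å too short.

How do the two bonds share the motion across the top? N3-C6 makes up 85% of the stretching of the two forming and breaking bonds in the imaginary mode. In the same mode, C8-C6 makes up 15% of the stretching of the two forming and breaking bonds in the imaginary mode.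

Let us turn from the positions of the atoms to the electrons, and for that you need one convention: charges are IAO charges and bond orders are Wiberg bond orders in the IAO basis. Look at each reacting atom in turn. The path begins with C8 with a charge of -0.01 e at the reactant end of the path and reaches C8 with a charge of -0.31 e at the transition state. The migrating carbon begins as C6 with a charge of -0.38 e at the reactant end of the path and reaches C6 with a charge of -0.25 e at the transition state. The nitrogen begins as N3 with a charge of -0.38 e at the reactant end of the path and reaches N3 with a charge of -0.22 e at the transition state.

How far has the bonding changed at the top of the path? The calculation finds an N3-C6 bond order of 0.44 and a C8-C6 bond order of 0.42. N3-C6 has covered 45% of the way to its product bond order. Likewise, C8-C6 has covered 59% of the way to its product bond order. On average the two forming and breaking bonds stand at 52% of their change in bond order. The blind forecast that the transition state would be late does not hold: the transition state is central.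

That leaves your question about the cost. One convention comes with it: unless something else is named, an energy here is an electronic energy at B3LYP-D3(BJ)/def2-SVP in the gas phase, and a barrier is counted from the minimum at the reactant end of the path. The two ends of the path are separated by a reaction energy of 47.4 kcal/mol in electronic energy between the minima at the two ends of the path at B3LYP-D3(BJ)/def2-SVP in the gas phase. To get across, the molecule has to pass a barrier in electronic energy above the minimum at the reactant end of the path at B3LYP-D3(BJ)/def2-SVP in the gas phase that comes to 99.4 kcal/mol. The blind forecast of 60.0 kcal/mol for the barrier in electronic energy above the minimum at the reactant end of the path at B3LYP-D3(BJ)/def2-SVP in the gas phase came out 39.4 kcal/mol too low.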